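One bond has to be made and one has to go in the step `CC(C)(C)OC(C)(C)[CH:4]=[O+:5][BH3-:8]>>CC(C)(C)OC(C)(C)[CH2:4][O:5][BH2:8]`. H8-C4 forms. B8-H8 breaks. As drawn, from left to right, this step is a hydride shift from boron to carbon in the Lewis adduct of a borane and a carbonyl compound. The left side is a single molecule, an aldehyde whose carbonyl oxygen O5 is bonded to boron. C4 carries one hydrogen, a double bond to O5, and a carbon bearing two methyl groups and a tert-butoxy group. The oxygen of that group is an ether oxygen, joining the tert-butyl group to the carbon next to C4. B8 carries three hydrogens, H8 among them, and has O5 as its fourth neighbour. As drawn, O5 has a formal positive charge and B8 a formal negative charge. The right side is again a single molecule, a neutral alkoxyborane with no formal charges. O5 stands between C4 and B8 on both sides, and H8 stands at the boron end of that chain on the left and at the carbon end on the right. H8 passes from B8 to C4, and C4 now carries two hydrogens. C4-O5 drops to a single bond. On the right, B8 carries two hydrogens and O5, three neighbours in all. One set of geometries, optimised at B3LYP-D3(BJ)/def2-SVP, serves both levels; reaction energies are differences between the reactant and the product, each at its lowest located minimum; electronic energies in the gas phase are used throughout. From B3LYP-D3(BJ)/def2-SVP to B3LYP-D3(BJ)/def2-TZVP this step's reaction energy goes from -37.2 kcal/mol to -35.2 kcal/mol: the reaction energy shifts by +2.0 kcal/mol. Over 253 counted steps of this class, the shift has a median of +1.1 kcal/mol, eight of ten from +0.3 kcal/mol to +1.5 kcal/mol; among those counted, this step lies over that span. Given a further step of the class, add 1.1 kcal/mol to the value at B3LYP-D3(BJ)/def2-SVP, and the result estimates that step's reaction energy at B3LYP-D3(BJ)/def2-TZVP, usually to within 0.8 kcal/mol, that span's farthest reach from its median; that margin is on the change of level alone. On this step: -37.2 kcal/mol plus 1.1 kcal/mol gives -36.1 kcal/mol; the value computed at B3LYP-D3(BJ)/def2-TZVP is -35.2 kcal/mol, a gap of 0.9 kcal/mol, outside the margin.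

How often such an estimate holds was counted on some computed cases of the class; for further cases it may hold less often.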